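In `C/[CH:7]=[CH:3]\N` a double bond joins C3 and C7; C3 carries an amino group and C7 carries a methyl group. In `[H]/N=[C:9](\N)[N:2](C)C` the central carbon C9 carries an imine nitrogen with its hydrogen, an amino group and N2, and N2 carries two methyl groups. The step as drawn is `C/[CH:7]=[CH:3]\N.[H]/N=[C:9](\N)[N:2](C)C>>[H]/N=[C:9](\N)[CH:3](N)[CH:7](C)[N:2](C)C`. Reading across the arrow, C9-C3 forms, N2-C7 forms, N2-C9 breaks and C3-C7 drops to a single bond. So the dimethylamino group has moved from C9 onto C7, while C9 is now attached to C3. The amino group stays on C3 and the methyl group stays on C7. Two bonds form and one breaks, all in the same step.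

The saddle point and the minima on both sides were optimised at B3LYP-D3(BJ)/def2-SVP, and at the saddle point the reacting atoms C9, C3, C7 and N2 form a ring of four atoms. Every other level here is a single point on those geometries. How high does the saddle point stand above the two separated molecules? And how far does that number differ from one level to the next?

A note for later: barriers are counted from the separated molecules; unless something else is named they are given in electronic energy, in the gas phase, at B3LYP-D3(BJ)/def2-SVP. Starting with the level of the geometry, the step has a 57.9 kcal/mol barrier in electronic energy above the separated molecules at B3LYP-D3(BJ)/def2-SVP in the gas phase.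

Staying with the same basis set, the next single point gives a 68.7 kcal/mol barrier in electronic energy above the separated molecules at B3LYP/def2-SVP//B3LYP-D3(BJ)/def2-SVP in the gas phase. Going from B3LYP-D3(BJ)/def2-SVP to B3LYP/def2-SVP//B3LYP-D3(BJ)/def2-SVP, in electronic energy in the gas phase, raises the barrier, counted from the separated molecules, by 10.8 kcal/mol.

Two single points remain, and they share a basis set. Taking the functionals one at a time, the step now has a 61.5 kcal/mol barrier in electronic energy above the separated molecules at M06-2X/def2-TZVP//B3LYP-D3(BJ)/def2-SVP in the gas phase. Going from B3LYP-D3(BJ)/def2-SVP to M06-2X/def2-TZVP//B3LYP-D3(BJ)/def2-SVP, in electronic energy in the gas phase, raises the barrier, counted from the separated molecules, by 3.6 kcal/mol. The last single point gives a 60.6 kcal/mol barrier in electronic energy above the separated molecules at ωB97M-V/def2-TZVP//B3LYP-D3(BJ)/def2-SVP in the gas phase. Going from B3LYP-D3(BJ)/def2-SVP to ωB97M-V/def2-TZVP//B3LYP-D3(BJ)/def2-SVP, in electronic energy in the gas phase, raises the barrier, counted from the separated molecules, by 2.7 kcal/mol.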